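On seeing `CC(C)(C)[N+:2](=[CH2:6])[O-:5].FC(F)(F)[CH:9]=[CH2:4]>>CC(C)(C)[N:2]1[CH2:6][CH2:4][C@H:9](C(F)(F)F)[O:5]1`, the forecaster thought of the trifluoromethyl group on C9 and reasoned that it should pull electrons from the alkene and lower its orbitals. The step drawn here, read from left to right, is a 1,3-dipolar cycloaddition of a nitrone to an alkene. Partner A is `[CH2:6]=[N+:2]([O-:5])C(C)(C)C`, which bears N2, O5 and C6, and partner B is `[CH2:4]=[CH:9]C(F)(F)F`, which bears C4 and C9. In the product C6 is bonded to C4 and O5 to C9, and a ring of five atoms closes through N2.

What comes next from that first thought? The forecaster reasoned that the main interaction should run from the filled orbital of partner A into the empty orbital of partner B. It expected the largest coefficient of that empty orbital to lie on C4. The forecaster concluded that C6-C4 should be further along than O5-C9 at the transition state. Both contacts should lie at ordinary cycloaddition lengths, and the forecaster expected O5-C9 to be the longer one.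

How high should the barrier be? The forecaster judged that the weakly activated alkene would do little to bring the intrinsic barrier down. It also reasoned that bringing two molecules together should carry a heavy price in entropy within a free energy.

And where on the path should the saddle point lie? The forecaster reasoned that bond formation would stop well short of the midpoint and that the reactants would be distorted only slightly. It concluded that the position should be early.

Keep those guesses in mind and turn to the calculation. Start with the geometry, where you can put a ruler on each contact. What does the carbon-carbon contact look like at the saddle point? The optimised structure has C6-C4 at 2.09 Å at the transition state. The forecast of 2.20 Å for C6-C4 proved 0.11 Å too long, which counts as a hit. And the carbon-oxygen contact? Here the structure shows O5-C9 at 2.13 Å. The forecast of 2.40 Å for O5-C9 proved 0.27 Å too long. For scale, the closed ring has C6-C4 at 1.53 Å at the product end of the path and O5-C9 at 1.41 Å.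

A ruler tells you how far apart the atoms stand, and you also want to know how much bonding is there. By bond order is meant the Wiberg bond order in the IAO basis, by charge the IAO charge, at B3LYP-D3(BJ)/def2-SVP. At the saddle point the two new bonds carry a bond order of 0.46 for C6-C4 at the transition state and a bond order of 0.34 for O5-C9. The bonds already present in the reactants appear with a bond order of 1.35 for C6-N2, a bond order of 1.48 for C4-C9 and a bond order of 1.26 for N2-O5. On the scale of progress, C6-C4 stands at 45% of its change in bond order, and O5-C9 stands at 33% of its change in bond order. On average the two forming bonds stand at 39% of their change in bond order. The blind forecast that the transition state would be early holds: the saddle point is early.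

What about charge between the partners? Partner A has given up 0.07 e of charge at the transition state, and partner B has taken up 0.07 e of charge at the transition state. On the oxygen, compare -0.49 e on O5 at the reactant end of the path with -0.40 e on O5 at the transition state. The nitrone carbon shows -0.28 e on C6 at the reactant end of the path beside -0.18 e on C6 at the transition state.

Now for the energies, the last question on the board. The level is ωB97M-V/def2-TZVP//B3LYP-D3(BJ)/def2-SVP in the gas phase, the energies are given in free energy (harmonic, 1 M) and a barrier is counted from the separated molecules, unless something else is named. The path computed for this step runs through the endo saddle point, though the exo one is lower in energy. Begin with the electronic balance at the saddle point. The 14.9 kcal/mol of electronic energy to distort partner A, the 11.3 kcal/mol of electronic energy to distort partner B and the electronic interaction energy of -20.9 kcal/mol between them add up to the barrier of 5.3 kcal/mol in electronic energy above the separated molecules at B3LYP-D3(BJ)/def2-SVP in the gas phase.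

Where does the step end, in free energy? It ends with a reaction energy of -20.4 kcal/mol between the separate, relaxed molecules of the two sides, in free energy (harmonic, 1 M) at ωB97M-V/def2-TZVP//B3LYP-D3(BJ)/def2-SVP in the gas phase. And the climb itself, the number you have been waiting for? The calculation arrives at a barrier that comes to 25.6 kcal/mol above the separated molecules, in free energy (harmonic, 1 M) at ωB97M-V/def2-TZVP//B3LYP-D3(BJ)/def2-SVP in the gas phase. The blind forecast of 28.0 kcal/mol for the barrier in free energy (harmonic, 1 M) above the separated molecules at ωB97M-V/def2-TZVP//B3LYP-D3(BJ)/def2-SVP in the gas phase proved 2.4 kcal/mol too high.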